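Student: Here is the reaction, `Clc1cccc([N+:6]([CH-:7][CH:2]=[CH2:3])=[CH2:5])c1>>Clc1cccc([N:6]2[CH:7]=[CH:2][CH2:3][CH2:5]2)c1`: which bonds have to be made and broken, and what barrier does the step have?

Tutor: Start with the list of bonds. One bond forms, C5-C3, between the two methylene ends of the reactant. Three others change order: C7-C2 rises to a double bond, N6-C5 drops to a single bond, and C2-C3 drops to a single bond. The step drawn here, read from left to right, is a 1,5-electrocyclisation of a C-vinyl azomethine ylide.

Now read the reactant along its chain, one atom at a time. C3 is a terminal methylene carbon, double-bonded to C2. C2 bears one hydrogen and is joined by a single bond to C7. C7 bears one hydrogen and the formal negative charge, and it is bonded to N6. N6 bears the formal positive charge and holds three substituents: C7, the methylene carbon C5 by a double bond, and an aryl group. That aryl group is a phenyl ring with a chlorine atom meta to N6. The reactant is therefore an open chain of five atoms, C3, C2, C7, N6 and C5, with a methylene carbon at each end and the two formal charges on the neighbouring atoms C7 and N6. The aryl group stands outside that chain, and every hydrogen stays on its own carbon.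

The new C5-C3 bond closes a five-membered ring of N6 and four carbons. That ring holds its double bond at C7-C2, two methylene groups joined to each other, and a neutral nitrogen that bears the aryl group.

Both barriers are electronic energies in the gas phase, counted from the reactant at its lowest located minimum, on geometries from B3LYP-D3(BJ)/def2-SVP. The barrier of this step: 9.8 kcal/mol at B3LYP/def2-SVP; 8.7 kcal/mol at B3LYP-D3(BJ)/def2-SVP; the move, -1.1 kcal/mol. The 93 steps of its class computed alike show -0.5 kcal/mol in the median for that change, eight of ten between -1.0 kcal/mol and +0.1 kcal/mol: this step lies under the lower end of that span. A small median move, -0.5 kcal/mol: what counts on a next step of this class computed alike is the allowance, 0.6 kcal/mol around the barrier at B3LYP/def2-SVP with the median added: it held in eight of ten or more of these steps. For this step too the sum came within the allowance: 9.3 kcal/mol, 0.6 kcal/mol from its barrier at B3LYP-D3(BJ)/def2-SVP; the allowance is the longer of the span's two sides, so a step beyond the span's nearer end can still lie within the allowance; taken as it is, the barrier at B3LYP/def2-SVP misses that at B3LYP-D3(BJ)/def2-SVP by 1.1 kcal/mol; this step is itself among the 93 steps counted.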